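Let us start with what is drawn on the board: `C[CH2:3][OH:8].C1C[C:1](=[O:9])C1>>C[CH:3]=[O:8].C1C[CH:1]([OH:9])C1`. On the left stands a two-carbon alcohol. Its C3 carries a methyl group, H3 and the hydroxyl oxygen O8, and O8 carries H8. The partner holds a carbonyl group in a four-membered ring. In that group, C1 is bonded to two ring carbons and to O9.

Reading across the arrow, H3-C3 breaks and H3-C1 forms. O8-H8 breaks and H8-O9 forms. C3-O8 rises to a double bond, and C1-O9 drops to a single bond.

The step drawn here, read from left to right, is an uncatalysed transfer of two hydrogens from an alcohol to a carbonyl group.

How high is the saddle point between these two ends? From where do we count that height? What becomes of the number when we keep the geometries and change the level, and what happens in a continuum solvent?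

We fix our terms here: here the level is ωB97M-V/def2-TZVP//B3LYP-D3(BJ)/def2-SVP in the gas phase, energies are told in electronic energy and a barrier is measured from the separated molecules, save where something else is named. For the step as drawn, the calculation gives a barrier that comes to 30.9 kcal/mol above the separated molecules, in electronic energy at ωB97M-V/def2-TZVP//B3LYP-D3(BJ)/def2-SVP in the gas phase.

Now the starting point. The two molecules also form a complex, and that minimum is a second place to begin. The same saddle point then shows a barrier that comes to 37.9 kcal/mol above the complex of the two partners, in electronic energy at ωB97M-V/def2-TZVP//B3LYP-D3(BJ)/def2-SVP in the gas phase. Counted from the complex of the two partners the barrier in electronic energy at B3LYP-D3(BJ)/def2-SVP in the gas phase is 10.6 kcal/mol higher than counted from the separated molecules. The depth of the complex is no sharp number here: in a double-zeta basis close partners borrow each other's basis functions, and that lowers both the complex and the transition state by a few kcal/mol against the separated molecules.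

We turn now to the second item on our list, the level of theory. With the saddle point and the minima on both sides kept as optimised at B3LYP-D3(BJ)/def2-SVP, the barrier in electronic energy above the separated molecules in the gas phase comes to 22.3 kcal/mol at B3LYP-D3(BJ)/def2-SVP, 20.0 kcal/mol at PBE0-D3(BJ)/def2-SVP, 30.2 kcal/mol at ωB97X-D/6-311+G(d,p), 26.0 kcal/mol at ωB97X-D/def2-SVP and 30.9 kcal/mol at ωB97M-V/def2-TZVP. Let us set each one beside the level that produced the geometries. To begin, from B3LYP-D3(BJ)/def2-SVP to PBE0-D3(BJ)/def2-SVP//B3LYP-D3(BJ)/def2-SVP the barrier, counted from the separated molecules, falls by 2.3 kcal/mol; both barriers are in electronic energy in the gas phase. Next, from B3LYP-D3(BJ)/def2-SVP to ωB97X-D/def2-SVP//B3LYP-D3(BJ)/def2-SVP the barrier, counted from the separated molecules, rises by 3.7 kcal/mol; both barriers are in electronic energy in the gas phase. Then, from B3LYP-D3(BJ)/def2-SVP to ωB97X-D/6-311+G(d,p)//B3LYP-D3(BJ)/def2-SVP the barrier, counted from the separated molecules, rises by 7.9 kcal/mol; both barriers are in electronic energy in the gas phase.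

Last come the continuum solvents, with two models for each of two solvents. We take one solvent at a time. Going from the gas phase to a conductor-like polarizable continuum model of toluene at B3LYP-D3(BJ)/def2-SVP, in electronic energy, raises the barrier, counted from the separated molecules, by 1.3 kcal/mol. With the other model, going from the gas phase to the SMD (solvation model based on density) continuum model of toluene at B3LYP-D3(BJ)/def2-SVP, in electronic energy, raises the barrier, counted from the separated molecules, by 1.2 kcal/mol. For the second solvent, going from the gas phase to a conductor-like polarizable continuum model of acetonitrile at B3LYP-D3(BJ)/def2-SVP, in electronic energy, raises the barrier, counted from the separated molecules, by 2.2 kcal/mol. With its other model, going from the gas phase to the SMD (solvation model based on density) continuum model of acetonitrile at B3LYP-D3(BJ)/def2-SVP, in electronic energy, raises the barrier, counted from the separated molecules, by 1.7 kcal/mol.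

Where does the step lead? The path shows a 3.7 kcal/mol reaction energy between the minima at the two ends of the path, in electronic energy at B3LYP-D3(BJ)/def2-SVP in the gas phase. The step has a 4.0 kcal/mol reaction energy between the minima at the two ends of the path, in electronic energy at ωB97M-V/def2-TZVP//B3LYP-D3(BJ)/def2-SVP in the gas phase.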